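To the forecaster, the step looked like the thermal opening of a four-membered ring by the cutting of one sigma bond. The ring of `[H]/N=[c:3]1\[n:4][c:2](C)[c:9]1=O` is made of C3, N4, C2 and C9. C3 carries an exocyclic imine nitrogen, C9 carries a carbonyl oxygen, and C2 carries a methyl group. In the product `C[C:2]([N:4]=[C:3]=N)=[C:9]=O` the ring is gone: C9-C3 breaks, C9 with its oxygen is drawn as a ketene end on C2, and C3 sits between two nitrogen atoms in a cumulated chain. N4 still links C2 to C3 in both structures.

The forecaster reasoned that each side of the cut bond would relax into a cumulene as the bond stretched. It reasoned that the methyl group would help the developing ketene end, and that the imine nitrogen would help the developing chain at C3. The forecaster thought that the sigma bond would have to stretch a good way before any of that stabilization could be felt, and that this should set the cost of the step. It reasoned that an unfavourable cyclic arrangement of pi electrons in the ring should take something off that cost, but this premise is mistaken: the ring, whose only endocyclic double bond is C2-N4, is not antiaromatic. For the length of the breaking bond at the saddle point, the forecaster assumed the range it held to be usual for a four-ring sigma bond in an opening of the electrocyclic type. For the position of the saddle point, the forecaster argued that energy release would pull one way while the need for real elongation and rotation would pull the other. It concluded that the transition state should lie between the two ends without a shift to either side.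

The calculation starts from geometry. It finds C9-C3 measuring 1.55 Å at the reactant end of the path and C9-C3 measuring 2.11 Å at the transition state. The reacting atoms form a ring of four atoms at that point, and the vibration that carries the molecule across it has a single imaginary frequency of 882i cm-1. For the electronic side, the bond orders are of Wiberg's kind, in the IAO basis and the charges are IAO charges, at B3LYP-D3(BJ)/def2-SVP. The calculation gives a bond order of 0.33 for C9-C3 at the transition state, and C9-C3 has covered 66% of the way to its product bond order. The other three ring bonds have shifted as well: the calculation gives a bond order of 1.26 for C9-C2, a bond order of 1.35 for C2-N4 and a bond order of 1.43 for C3-N4. As for the sequence, along the path the bonds change in one stage. The charges on the two carbon atoms that part are given as C9 with a charge of 0.32 e at the reactant end of the path and C3 with a charge of 0.20 e. At the saddle point the calculation gives C9 with a charge of 0.28 e at the transition state and C3 with a charge of 0.23 e.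

Now the energies, for which a convention is needed: what follows is electronic energy at M06-2X/def2-TZVP on geometries from B3LYP-D3(BJ)/def2-SVP in the gas phase wherever nothing else is named, with each barrier counted from the minimum at the reactant end of the path. The calculation gives a barrier of 39.5 kcal/mol in electronic energy above the minimum at the reactant end of the path at M06-2X/def2-TZVP//B3LYP-D3(BJ)/def2-SVP in the gas phase. Between ring and open chain it gives a reaction energy of -0.7 kcal/mol in electronic energy between the minima at the two ends of the path at M06-2X/def2-TZVP//B3LYP-D3(BJ)/def2-SVP in the gas phase.

The verdicts come item by item. On the length of the breaking bond, the blind forecast of 2.05 Å for C9-C3 at the transition state came out 0.06 Å too short, which counts as a hit. On the height of the climb, the blind forecast of 23.0 kcal/mol for the barrier in electronic energy above the minimum at the reactant end of the path at M06-2X/def2-TZVP//B3LYP-D3(BJ)/def2-SVP in the gas phase came out 16.5 kcal/mol too low. On where the saddle point lies along the path, the blind forecast that the transition state would be central does not hold: the transition state is late.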